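I look at `N[CH:5](C/[CH:4]=[CH:7]\O)[NH2:6]` and at `N[C@H:5]1C[C@@H:4]1[C@H:7](O)[NH2:6]`, and I begin where the forecaster began. The forecaster pictured a push and a pull inside one molecule. It reasoned that the amino group remaining on the aminal carbon could feed the vacancy that opens as the leaving nitrogen departs. It reasoned that the enol double bond would give electrons toward that carbon, and that the hydroxyl oxygen could then steady the positive character arising on the enol carbon. The departing nitrogen would capture that carbon. To the forecaster the donors made the charge separation tolerable.

Then the cost. The forecaster argued that a carbon-nitrogen single bond must be paid for, that a three-membered ring must be built, and that the nitrogen would have to bend over a gap it can hardly span. It expected no help from a surrounding medium. The barrier should therefore stand above ordinary pericyclic values, and it should stay below a homolytic cleavage.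

Then the shape. The forecaster reasoned that bond breaking and bond making are coupled, so the transition state should be central. It expected the breaking carbon-nitrogen bond to be stretched. It expected the new nitrogen-carbon contact to be longer than that, since the enol carbon was thought to become electrophilic only as the ring closes.

Now I read the drawings myself. C5-N6 breaks. N6-C7 forms. C5-C4 forms, and it closes the three-membered ring of the product. C5, N6, C7 and C4 make a ring of four reacting atoms.

The energies are electronic energies at B3LYP-D3/TZVP in the gas phase, each side as the set optimised it: the energies and the saddle point come from the RGD1 data set, which assigned the saddle point to this reaction with a trained classifier and reports no path followed from it at a DFT level. Ours are the bond orders (Wiberg, IAO basis) and the IAO charges, at B3LYP-D3(BJ)/def2-SVP on the set's geometries.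

I take the geometry before anything else. The saddle point shows 2.47 Å for C5-C4 and 1.55 Å for N6-C7 and 2.22 Å for C5-N6 at the transition state. On the two bonds to nitrogen: C5-N6 at the transition state, 2.22 Å, is longer than N6-C7, 1.55 Å. The bond orders come next. I find an N6-C7 bond order of 0.85 at the transition state and a C5-N6 bond order of 0.32. The ring-closing contact has a C5-C4 bond order of 0.16. The former double bond has a C7-C4 bond order of 1.16. On how far each has come: N6-C7 stands at 84% of its change in bond order, and C5-N6 stands at 68% of its change in bond order. For the ring closure, C5-C4 stands at 16% of its change in bond order. And overall, on average the three forming and breaking bonds stand at 56% of their change in bond order. The charges I note as C4 with a charge of -0.50 e and C7 with a charge of 0.18 e.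

Now the energies. The calculation gives a barrier above the reactant that comes to 70.5 kcal/mol. It gives a reaction energy that comes to 9.4 kcal/mol. For the way back it gives a 61.2 kcal/mol reverse barrier above the product.

I go through the verdicts one at a time. On the position of the saddle point: the blind forecast that the transition state would be central holds: the saddle point is central. On the breaking bond: the blind forecast of 2.15 Å for C5-N6 at the transition state is 0.07 Å shorter than the calculated value and counts as a hit. On the new bond to nitrogen: the forecast of 2.30 Å for N6-C7 is 0.75 Å longer than the calculated value. On the height: the blind forecast of 38.0 kcal/mol for the barrier lies 32.5 kcal/mol under the calculated value.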